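`C[C:2]#[N+:7][S-:9].CC(C)N(C)[C:6]#[N:4]`

As drawn, a methyl group stands on C2 of the nitrile sulfide, and on C6 of the cyano group stands an amino nitrogen that carries one methyl and one isopropyl group: `C[C:2]#[N+:7][S-:9].CC(C)N(C)[C:6]#[N:4]>>CC(C)N(C)[c:6]1[s:9][n:7][c:2](C)[n:4]1`. The step drawn here, read from left to right, is a 1,3-dipolar cycloaddition of a nitrile sulfide to a nitrile.

In the nitrile sulfide the reacting chain runs C2, N7, S9. C2 and N7 are joined by a triple bond, N7 carries the formal positive charge, S9 carries the formal negative charge, and S9 bears no substituent beyond its bond to N7. The other molecule is neutral, with a triple bond between C6 and N4. N4 is the terminal atom of the cyano group and bears no substituent, while C6 is bonded to the amino nitrogen, which takes no part in the bonds that change.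

Two bonds form, and each joins an end of the chain to an end of the cyano group. C2-N4 forms between the carbon that bears the methyl group and the unsubstituted nitrogen. S9-C6 forms between the sulfur and the carbon that bears the amino group. No bond breaks. C2-N7 and N4-C6 remain, each drawn as a triple bond in the reactants and as a ring bond in the product.

The product is a neutral thiadiazole with a ring of five atoms, closed by the two new bonds. The methyl group now stands on a ring carbon flanked by two ring nitrogens, and the amino group on a ring carbon flanked by sulfur and nitrogen.

Geometries from B3LYP-D3(BJ)/def2-SVP; on them electronic energies in the gas phase, barriers from the separated molecules. This step's barrier is 8.8 kcal/mol at M06-2X/def2-TZVP and 6.9 kcal/mol at ωB97M-V/def2-TZVP: it moves by -1.9 kcal/mol. Over 30 steps of the class, computed alike, that change has a median of -1.8 kcal/mol; its middle eight tenths run from -1.9 kcal/mol to -1.0 kcal/mol: this step lies at the lower edge of that span. For a next step of this class computed alike: add the class's median to the barrier at M06-2X/def2-TZVP and allow for 0.8 kcal/mol: in eight of ten or more of these steps the sum lay that near the barrier at ωB97M-V/def2-TZVP. For this step too the sum came within the allowance: 7.0 kcal/mol, 0.1 kcal/mol from its barrier at ωB97M-V/def2-TZVP; taken as it is, the barrier at M06-2X/def2-TZVP misses that at ωB97M-V/def2-TZVP by 1.9 kcal/mol; this step is one of the 30 steps counted.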